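What has to be made and what has to be lost in `COC[N:4]=[N+:5]=[N-:6].CN(C)/[CH:9]=[CH:3]/C#N>>COC[N:4]1[N:5]=[N:6][C@@H:9](N(C)C)[C@@H:3]1C#N`? Two bonds form, N4-C3 and N6-C9. No drawn bond breaks outright: N4-N5 drops to a single bond, and C3-C9 drops to a single bond. N4 carries the methoxymethyl group, C3 the cyano group and C9 the dimethylamino group. The step drawn here, read from left to right, is a 1,3-dipolar cycloaddition of an azide to an alkene.

Before any barrier can be trusted as a number, one thing has to be known: at which level were the structures found? The saddle point and the minima on both sides were optimised at B3LYP-D3(BJ)/def2-SVP, in the gas phase. At the saddle point the reacting atoms form a ring of five atoms. Every other level here is a single point on those structures.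

Two questions stay open. How high is the barrier at the geometry's own level? And how far does that number differ at the other levels? Unless something else is named, barriers are counted from the separated molecules and given in electronic energy, in the gas phase, at B3LYP-D3(BJ)/def2-SVP. For this saddle point the calculation finds a 22.1 kcal/mol barrier above the separated molecules, in electronic energy at B3LYP-D3(BJ)/def2-SVP in the gas phase. What lies between the two sides of the step? Here the answer is a -15.2 kcal/mol reaction energy between the separate, relaxed molecules of the two sides, in electronic energy at B3LYP-D3(BJ)/def2-SVP in the gas phase.

Now take the structures unchanged to the next name, B3LYP/def2-SVP. What is the barrier there? On the same geometries the answer is a 30.4 kcal/mol barrier above the separated molecules, in electronic energy at B3LYP/def2-SVP//B3LYP-D3(BJ)/def2-SVP in the gas phase. The two sides are separated by a -6.5 kcal/mol reaction energy between the separate, relaxed molecules of the two sides, in electronic energy at B3LYP/def2-SVP//B3LYP-D3(BJ)/def2-SVP in the gas phase. How large is the shift? Going from B3LYP-D3(BJ)/def2-SVP to B3LYP/def2-SVP//B3LYP-D3(BJ)/def2-SVP, in electronic energy in the gas phase, raises the barrier, counted from the separated molecules, by 8.3 kcal/mol.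

The same question goes to M06-2X/def2-TZVP, a level with another name and another basis set. On these structures the step shows a 30.2 kcal/mol barrier above the separated molecules, in electronic energy at M06-2X/def2-TZVP//B3LYP-D3(BJ)/def2-SVP in the gas phase. For the two sides there is a -15.9 kcal/mol reaction energy between the separate, relaxed molecules of the two sides, in electronic energy at M06-2X/def2-TZVP//B3LYP-D3(BJ)/def2-SVP in the gas phase. And the shift? Going from B3LYP-D3(BJ)/def2-SVP to M06-2X/def2-TZVP//B3LYP-D3(BJ)/def2-SVP, in electronic energy in the gas phase, raises the barrier, counted from the separated molecules, by 8.1 kcal/mol.

One level remains, ωB97X-D/6-311+G(d,p). What does it give for the same saddle point? On those geometries the calculation yields a 26.7 kcal/mol barrier above the separated molecules, in electronic energy at ωB97X-D/6-311+G(d,p)//B3LYP-D3(BJ)/def2-SVP in the gas phase. Its figure for the two sides is a -20.2 kcal/mol reaction energy between the separate, relaxed molecules of the two sides, in electronic energy at ωB97X-D/6-311+G(d,p)//B3LYP-D3(BJ)/def2-SVP in the gas phase. The shift completes the account: going from B3LYP-D3(BJ)/def2-SVP to ωB97X-D/6-311+G(d,p)//B3LYP-D3(BJ)/def2-SVP, in electronic energy in the gas phase, raises the barrier, counted from the separated molecules, by 4.6 kcal/mol.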